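In `CC(C)O[CH2:6][CH2:8][S@@:4](C)=[O:2]>>CC(C)O[CH:6]=[CH2:8].C[S:4][OH:2]`, you have one bond to make, H6-O2, and two to break, H6-C6 and C8-S4. As drawn, from left to right, this step is a sulfoxide syn elimination. Now take the reactant apart with me. What is `CC(C)O[CH2:6][CH2:8][S@@:4](C)=[O:2]`? It is a two-carbon chain, C6 and C8, with a different group on each end. C6 carries an ether oxygen, and that oxygen carries an isopropyl group. C8 carries the sulfur S4. What sits on S4? A methyl group and the oxygen O2, drawn with a double bond, and the stereo mark in the drawing tells you that S4 is a stereocentre. Each chain carbon is a methylene as drawn: C6 holds H6 and one further hydrogen, and C8 holds two hydrogens. Where is the hydrogen that moves? Follow the drawn connections from it: H6 sits on C6, C6 is joined to C8, C8 to S4, and S4 to O2. The hydrogen that O2 takes up starts on the carbon bearing the ether oxygen, and the sulfur departs from the neighbouring carbon. What do you get? Two molecules from one. In `[CH2:8]=[CH:6]OC(C)C`, C6-C8 rises to a double bond, with C6 bearing the ether oxygen and one hydrogen, and C8 bearing two hydrogens. In `C[S:4][OH:2]`, O2 bears the former H6 and stays on S4, now drawn with a single bond, and S4 keeps its methyl group. Counted from the reactant at its lowest located minimum: electronic energies, gas phase, geometries from B3LYP-D3(BJ)/def2-SVP throughout. Between M06-2X/def2-TZVP and ωB97M-V/def2-TZVP this step's barrier moves by +1.2 kcal/mol: from 38.9 kcal/mol to 40.1 kcal/mol. The class's own record, 62 steps computed alike: a median move of +1.6 kcal/mol, eight of ten from +1.2 kcal/mol to +1.8 kcal/mol: this step lies at the lower edge of that span. For a next step of this class computed alike: add the class's median to the barrier at M06-2X/def2-TZVP and allow for 0.4 kcal/mol: in eight of ten or more of these steps the sum lay that near the barrier at ωB97M-V/def2-TZVP. On this step itself 38.9 kcal/mol with the median added gives 40.5 kcal/mol, 0.4 kcal/mol from the 40.1 kcal/mol at ωB97M-V/def2-TZVP: within that allowance; with nothing added the two barriers lie 1.2 kcal/mol apart; this step is one of the 62 steps counted.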